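`CCOc1ccc(-[c:7]2[n:9][s:8][c:1](=O)[o:2]2)o1>>CCOc1ccc([C:7]#[N+:9][S-:8])o1.O=[C:1]=[O:2]`

`O=[c:1]1[o:2][c:7](-c2ccc(-c3cc(F)cc(F)c3)o2)[n:9][s:8]1>>O=[C:1]=[O:2].Fc1cc(F)cc(-c2ccc([C:7]#[N+:9][S-:8])o2)c1`

Each of the two reactions drawn here, read from left to right, is a loss of carbon dioxide from a 1,3,4-oxathiazol-2-one to a nitrile sulfide.

A single group separates the two structures: the ethoxy member carries an ethoxy group where the 3,5-difluorophenyl member carries a 3,5-difluorophenyl group. Everything else in the drawings is shared. Each reactant is a five-membered heterocycle, closed by C7, N9, S8, C1 and O2, joined through C7 to a furan ring. C1 lies between S8 and O2 and carries an exocyclic carbonyl oxygen. C7 lies between O2 and N9 and holds the bond to the furan carbon next to the furan oxygen. The varied group sits on the other carbon flanking that furan oxygen. It stands on none of the reacting atoms and on no neighbour of one: a furan carbon and the furan oxygen lie between C7 and the carbon that bears it. In the ethoxy member the group's oxygen is attached to the furan ring; in the 3,5-difluorophenyl member a carbon of the phenyl ring, which has two fluorine atoms, is attached there. In both reactions two bonds of the heterocycle break, C7-O2 and S8-C1, and no bond forms between atoms that were apart. C1-O2 rises to a double bond, and with the carbonyl oxygen C1 leaves as carbon dioxide. The second product keeps the furan ring and its group: C7 and N9 are joined by a triple bond as drawn, N9 bears a positive formal charge, S8 a negative one, and the chain ends at S8, a nitrile sulfide.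

No structure is optimised anew for the other kind of energy: geometries and harmonic frequencies are those of B3LYP-D3(BJ)/def2-SVP; both members' barriers are counted from the reactant at its lowest located minimum; the barriers are given at B3LYP-D3(BJ)/def2-SVP, in the gas phase, all of them; which barrier is the lower is said only for gaps over 1.0 kcal/mol; to get the zero-point-corrected energy, the harmonic vibrations' zero-point energy is added to the electronic energy.

In electronic energy one finds a barrier of 33.1 kcal/mol for the ethoxy member and of 35.4 kcal/mol for the 3,5-difluorophenyl member, a gap of 2.3 kcal/mol with the ethoxy member as the lower.

In the zero-point-corrected energy the calculation gives 31.0 kcal/mol for the ethoxy member and 33.3 kcal/mol for the 3,5-difluorophenyl member, a gap of 2.3 kcal/mol with the ethoxy member as the lower.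

The barriers move by -2.1 kcal/mol for the ethoxy member and by -2.1 kcal/mol for the 3,5-difluorophenyl member between electronic energy and the zero-point-corrected energy; the gap, the 3,5-difluorophenyl member's barrier less the ethoxy member's, stays at +2.3 kcal/mol: unchanged to the tenth.

Across 189 counted pairs of 157 reactions in this class, 2.1 kcal/mol is the median size of a barrier's move and 0.1 kcal/mol that of a gap's; eight of ten gaps move by 0.1 kcal/mol or less; counted over the 73 pairs whose gap is called in electronic energy: the same order in the zero-point-corrected energy in 69, the other order in none, too close to call in 4; the count takes in this pair too.

Turning to a further pair of the class, the gap in the zero-point-corrected energy is estimated as the gap in electronic energy, plus or minus 0.1 kcal/mol in eight cases of ten; a barrier by itself moves by 2.1 kcal/mol in the median, at least twice as far as a gap (0.1 kcal/mol); what is counted is what the change of the kind of energy does to a pair's gap, not the error of the harmonic treatment.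

Worked on this pair: a move of 0.0 kcal/mol, within the allowance of 0.1 kcal/mol; the ethoxy member has the lower barrier in electronic energy and in the zero-point-corrected energy alike: the order holds.

How often such an estimate holds was counted on some computed cases of the class; for further cases it may hold less often.

The electronic barriers are better taken from ωB97M-V/def2-TZVP, which on the same geometries gives 39.5 kcal/mol for the ethoxy member and 43.9 kcal/mol for the 3,5-difluorophenyl member.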